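`Fc1ccc([N:4]=[N+:7]=[N-:8])cc1.COC(=O)[CH:6]=[CH2:3]`

Notes to self on the azide and the alkene with the ester group.

Start with what is drawn. N4 is the azide nitrogen bonded to the aromatic ring, which carries fluorine para to it; N7 is the central azide nitrogen and N8 the terminal one. On the alkene, C6 bears the methyl ester group and one hydrogen, and C3 is the methylene end.

The step as drawn: `Fc1ccc([N:4]=[N+:7]=[N-:8])cc1.COC(=O)[CH:6]=[CH2:3]>>COC(=O)[C@@H:6]1[N:4](c2ccc(F)cc2)[N:7]=[N:8][CH2:3]1`.

As drawn, from left to right, this step is a 1,3-dipolar cycloaddition of an azide to an alkene.

Two bonds form, N4-C6 and N8-C3, so a five-membered ring closes through N4, N7, N8, C3 and C6. C6-C3 drops to a single bond, and so does N4-N7. In the drawn product, the ester group stands on C6, next to the aryl-bearing N4.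

The saddle point and the minima on both sides were optimised at B3LYP-D3(BJ)/def2-SVP; every other level here is a single point on those geometries. How high is the barrier to this ring closure, and how far does the number differ from level to level?

Here the level is B3LYP-D3(BJ)/def2-SVP in the gas phase, energies are told in electronic energy and a barrier is measured from the separated molecules, save where something else is named. The optimised saddle point comes with an 8.9 kcal/mol barrier at B3LYP-D3(BJ)/def2-SVP in the gas phase, in electronic energy, above the separated molecules.

Now the single points in turn. The calculation has a 12.0 kcal/mol barrier at M06-2X/6-31G(d)//B3LYP-D3(BJ)/def2-SVP in the gas phase, in electronic energy, above the separated molecules. Next comes a 12.2 kcal/mol barrier at PBE0-D3(BJ)/def2-TZVP//B3LYP-D3(BJ)/def2-SVP in the gas phase, in electronic energy, above the separated molecules. The third single point carries a 17.6 kcal/mol barrier at ωB97X-D/def2-TZVP//B3LYP-D3(BJ)/def2-SVP in the gas phase, in electronic energy, above the separated molecules.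

What energy lies between the two reactants and the ring product? The optimised minima carry a reaction energy of -26.0 kcal/mol at B3LYP-D3(BJ)/def2-SVP in the gas phase, in electronic energy, between the separate, relaxed molecules of the two sides. The first single point brings a reaction energy of -32.4 kcal/mol at M06-2X/6-31G(d)//B3LYP-D3(BJ)/def2-SVP in the gas phase, in electronic energy, between the separate, relaxed molecules of the two sides. The second brings a reaction energy of -28.8 kcal/mol at PBE0-D3(BJ)/def2-TZVP//B3LYP-D3(BJ)/def2-SVP in the gas phase, in electronic energy, between the separate, relaxed molecules of the two sides. The third brings a reaction energy of -26.0 kcal/mol at ωB97X-D/def2-TZVP//B3LYP-D3(BJ)/def2-SVP in the gas phase, in electronic energy, between the separate, relaxed molecules of the two sides.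

How far does each single point stand from the barrier of the optimisation level? Taking them in the same order, in electronic energy in the gas phase, the change from B3LYP-D3(BJ)/def2-SVP to M06-2X/6-31G(d)//B3LYP-D3(BJ)/def2-SVP raises the barrier, counted from the separated molecules, by 3.1 kcal/mol. For the second, in electronic energy in the gas phase, the change from B3LYP-D3(BJ)/def2-SVP to PBE0-D3(BJ)/def2-TZVP//B3LYP-D3(BJ)/def2-SVP raises the barrier, counted from the separated molecules, by 3.3 kcal/mol. And for the third, in electronic energy in the gas phase, the change from B3LYP-D3(BJ)/def2-SVP to ωB97X-D/def2-TZVP//B3LYP-D3(BJ)/def2-SVP raises the barrier, counted from the separated molecules, by 8.7 kcal/mol.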